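`[BH3-:6][NH3+:4].FC(F)[C:2](c1ccccc1Cl)=[O:8]`

H4-O8 and H6-C2 are the bonds to be made and H4-N4 and B6-H6 the bonds to be broken in `[BH3-:6][NH3+:4].FC(F)[C:2](c1ccccc1Cl)=[O:8]>>[BH2:6][NH2:4].FC(F)[C@H:2](c1ccccc1Cl)[OH:8]`. The step drawn here, read from left to right, is a transfer of two hydrogens from an amine borane to a carbonyl group. One reactant is ammonia borane, `[BH3-:6][NH3+:4]`, drawn with a formal negative charge on boron B6 and a formal positive charge on nitrogen N4; B6 carries three hydrogens, H6 among them, and N4 carries three, H4 among them. The other reactant is the ketone `[O:8]=[C:2](c1ccccc1Cl)C(F)F`. Its carbonyl carbon C2 is double-bonded to O8 and bears a difluoromethyl group and a benzene ring, whose chlorine stands ortho to C2. On the product side, H6 has passed from B6 to C2, H4 has passed from N4 to O8, and C2-O8 drops to a single bond. The alcohol `[OH:8][C@@H:2](c1ccccc1Cl)C(F)F` results: O8 is a hydroxyl oxygen, and C2 bears four different groups, namely the former H6, the hydroxyl group, the difluoromethyl group and the aryl ring, with one configuration drawn. The second product is aminoborane, `[BH2:6][NH2:4]`, in which B6 and N4 each carry two hydrogens and neither bears a formal charge. All energies are electronic energies in the gas phase; both levels are run on one set of geometries, from B3LYP-D3(BJ)/def2-SVP; reaction energies are differences between the separate, relaxed molecules of the two sides. From M06-2X/def2-TZVP to ωB97M-V/def2-TZVP this step's reaction energy goes from -32.2 kcal/mol to -30.0 kcal/mol; the shift is +2.2 kcal/mol. Over 296 counted steps of this class, the median shift is +2.3 kcal/mol, with eight of ten between +2.0 kcal/mol and +2.7 kcal/mol; this step, one of those counted, lies inside that span. On a further step of the class, add 2.3 kcal/mol to its reaction energy at M06-2X/def2-TZVP to estimate the one at ωB97M-V/def2-TZVP, allowing 0.4 kcal/mol, that span's farthest reach from its median; it is the shift's spread that the margin measures: how near either level comes to the true value is another matter. On this step: -32.2 kcal/mol plus 2.3 kcal/mol gives -29.9 kcal/mol; at ωB97M-V/def2-TZVP the calculation gives -30.0 kcal/mol; the difference, 0.1 kcal/mol, is inside the margin.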